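Which groups sit on or next to the reacting atoms of `FC(F)(F)[C:8]([O:6][C@H:7](C1CC1)[CH:1]=[CH2:4])=[NH:5]>>FC(F)(F)[C:8](=[O:6])[NH:5][CH2:4]/[CH:1]=[CH:7]/C1CC1`? In the reactant, C8 bears a trifluoromethyl group, a single bond to O6 and a double bond to N5, and N5 carries one hydrogen. O6 links C8 to C7. C7 is a stereocentre with one hydrogen and a cyclopropyl group, and it is joined to a vinyl group made up of C1 and C4. C1 bears one hydrogen, and the terminal carbon C4 bears two.

As drawn, from left to right, this step is a [3,3]-sigmatropic rearrangement of an allylic imidate to an amide (the Overman type).

Which bonds change, and between which atoms? The reacting atoms run as a chain through N5, C8, O6, C7, C1 and C4, with N5 and C4 at its two ends. N5-C4 forms, a new bond that joins the nitrogen to the terminal carbon. O6-C7 breaks, and the oxygen parts from the carbon that carries the cyclopropyl group. The other four bonds change in order: C8-O6 rises to a double bond, N5-C8 drops to a single bond, C7-C1 rises to a double bond and C1-C4 drops to a single bond. No hydrogen changes its atom.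

What do the reacting atoms form at the saddle point? In the calculation they form a ring of six atoms, in a chair shape.

What is new in the product? C8 is now a carbonyl carbon that still bears the trifluoromethyl group. N5 is an amide nitrogen that keeps its hydrogen and now bears the methylene carbon C4. C1 and C7 share a trans double bond, with the cyclopropyl group on C7, which is no longer a stereocentre.

Electronic energies in the gas phase, barriers from the reactant at its lowest located minimum; both levels on geometries from B3LYP-D3(BJ)/def2-SVP. The barrier of this step: 28.4 kcal/mol at B3LYP-D3(BJ)/def2-SVP; 25.8 kcal/mol at B3LYP-D3(BJ)/def2-TZVP; the move, -2.6 kcal/mol. The 85 steps of its class computed alike show -1.3 kcal/mol in the median for that change, eight of ten between -2.3 kcal/mol and -0.1 kcal/mol: this step lies under the lower end of that span. In eight of ten or more of these steps the class's median, added to the barrier at B3LYP-D3(BJ)/def2-SVP, gave the barrier at B3LYP-D3(BJ)/def2-TZVP to within 1.2 kcal/mol: on a next step of the class computed alike allow for that much. This step's own sum, 27.1 kcal/mol, misses its barrier at B3LYP-D3(BJ)/def2-TZVP by 1.3 kcal/mol: more than the allowance; with nothing added the two barriers lie 2.6 kcal/mol apart; this step is itself among the 85 steps counted. On the same geometries the more reliable ωB97M-V/def2-TZVP gives this step a barrier of 33.2 kcal/mol.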